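In the substrate `C[C:6](=[CH2:9])[O:4][CH2:2]/[CH:7]=[CH:5]/c1ccccc1Cl`, C6 carries a methyl group and is bonded to O4 and, by a double bond, to the terminal methylene carbon C9. O4 is bonded in turn to the methylene carbon C2, C2 to C7, and C7 by a trans double bond to C5. C5 bears a phenyl ring with a chlorine in the ortho position. The reaction as drawn is `C[C:6](=[CH2:9])[O:4][CH2:2]/[CH:7]=[CH:5]/c1ccccc1Cl>>C[C:6]([CH2:9][C@@H:5](c1ccccc1Cl)[CH:7]=[CH2:2])=[O:4]`. C9-C5 forms and O4-C2 breaks in the same step; C6-O4 rises to a double bond, C2-C7 rises to a double bond, C9-C6 drops to a single bond and C7-C5 drops to a single bond. The product `[CH2:2]=[CH:7][C@@H:5]([CH2:9][C:6](C)=[O:4])c1ccccc1Cl` is a ketone at C6, with a new stereocentre at C5 and a vinyl group made up of C7 and C2.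

Both paths considered here make and break these same bonds and arrive at this same product, and in each the reacting atoms form a ring of six atoms. The drawn structures leave open the shape of that ring, and the two paths go by that shape alone: one is the chair path, the other the boat path.

The forecaster reasoned that the chair would keep the two three-atom fragments staggered. The boat would stack the same fragments face to face and would bring eclipsing along the forming and breaking bonds. The forecaster argued that this eclipsing would be a real penalty in an open chain with no ring to hold a boat. The forecaster thought that the aryl ring on C5 would sit pseudo-equatorial in the chair, and that the boat would press it or the methyl on C6 into close contact. The forecaster expected that the chair transition state would lie clearly below the boat, and that the aryl ring and the chlorine would push the gap toward the upper part of the usual range.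

Unless something else is named, an energy here is an electronic energy at ωB97M-V/def2-TZVP on geometries from B3LYP-D3(BJ)/def2-SVP in the gas phase and a barrier is counted from the reactant at its lowest located minimum. On the ordering of the two barriers, the blind forecast that the chair path would have the lower barrier holds: the barrier in electronic energy above the reactant at its lowest located minimum at ωB97M-V/def2-TZVP//B3LYP-D3(BJ)/def2-SVP in the gas phase on the chair path, 31.6 kcal/mol, is lower than that on the boat path, 34.9 kcal/mol. The blind forecast of 4.5 kcal/mol for the gap by which the chair path would lie below the other, both barriers taken in electronic energy above the reactant at its lowest located minimum at ωB97M-V/def2-TZVP//B3LYP-D3(BJ)/def2-SVP in the gas phase, came out 1.2 kcal/mol too large, which counts as a hit.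

The saddle points themselves come next. Bond orders are Wiberg bond orders in the IAO basis and charges are IAO charges, at B3LYP-D3(BJ)/def2-SVP. The chair path shows C9-C5 at 2.38 Å and O4-C2 at 1.96 Å at the chair transition state, and at the chair transition state, O4-C2 is further along than C9-C5. The boat path shows C9-C5 at 2.45 Å and O4-C2 at 2.01 Å at the boat transition state, and at the boat transition state, O4-C2 is further along than C9-C5. As for the position along the path, the transition state is central in both paths.

Set side by side, the barrier in electronic energy above the reactant at its lowest located minimum at ωB97M-V/def2-TZVP//B3LYP-D3(BJ)/def2-SVP in the gas phase of the chair path lies 3.3 kcal/mol below that of the boat path, and the chair path is favoured over the boat path, of the paths computed. Beside these stand the barriers from the geometry optimisation, where the barrier in electronic energy above the reactant at its lowest located minimum at B3LYP-D3(BJ)/def2-SVP in the gas phase on the chair path, 25.7 kcal/mol, is lower than that on the boat path, 28.1 kcal/mol. Both paths end at one product, and the reaction energy in electronic energy between the reactant and the product, each at its lowest located minimum at ωB97M-V/def2-TZVP//B3LYP-D3(BJ)/def2-SVP in the gas phase on the boat path, -17.8 kcal/mol, and that on the chair path, -17.8 kcal/mol, are about the same. Turning to the atoms of the ring, the two paths are about the same in the charge on C9, the charge on O4, the charge on C2 and the charge on C5, all at the transition state.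

The two saddle points part company in their distances. For the carbon-oxygen bond that breaks, O4-C2 at the boat transition state, 2.01 Å, is longer than that bond at the chair transition state, 1.96 Å. For the carbon-carbon bond that forms, C9-C5 at the boat transition state, 2.45 Å, is longer than that bond at the chair transition state, 2.38 Å. Does the C9-C5 distance at the transition state go along with the barrier here?

In this pair the lower barrier in electronic energy above the reactant at its lowest located minimum at ωB97M-V/def2-TZVP//B3LYP-D3(BJ)/def2-SVP in the gas phase goes with the shorter C9-C5 distance at the transition state.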